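Two bonds have to break in `CC(C)c1cccc(-[n:9]2[n:2][n:7][c:1](C)[n:3]2)c1>>CC(C)c1cccc([N-:9][N+:3]#[C:1]C)c1.[N:7]#[N:2]`: C1-N7 and N9-N2. Two further bonds stay in place and change their order: C1-N3 and N2-N7. One ring goes in and two molecules come out. The step drawn here, read from left to right, is a loss of dinitrogen from a 2,5-disubstituted tetrazole to a nitrile imine.

What is the starting molecule? The tetrazole `C[c:1]1[n:7][n:2][n:9](-c2cccc(C(C)C)c2)[n:3]1` has a ring of five atoms, four of them nitrogen and one of them carbon. Going round the ring, N9 is bonded to N2, N2 to N7, N7 to C1, C1 to N3, and N3 back to N9. N2 and N7 are neighbours in this ring, and C1-N7 and N9-N2 are the two ring bonds that tie this pair to the other three ring atoms. Cutting both of them lifts the pair out as one unit.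

What leaves? The pair becomes `[N:7]#[N:2]`, which holds N7 and N2 and nothing else. N2-N7 rises to a triple bond as drawn. Neither of these two nitrogens bears a group in the reactant, and the whole carbon skeleton stays behind.

What stays behind? The three remaining ring atoms form the open chain of the nitrile imine, drawn with its labels as `CC(C)c1cccc([N-:9][N+:3]#[C:1]C)c1`. N9 stays joined to N3, and N3 stays joined to C1. C1-N3 rises to a triple bond as drawn. The drawn product carries a formal negative charge on N9 and a formal positive charge on N3, and the reactant as drawn carries formal charges on neither.

Which groups sit at the reacting atoms? C1 bears a methyl group, on both sides of the arrow. N9 bears a phenyl ring, also on both sides of the arrow, and that ring carries an isopropyl group meta to the ring carbon bonded to N9. N2, N7 and N3 bear no group at all. N3 lies between the two substituted atoms, with C1 on one side and N9 on the other.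

How far have C1-N7 and N9-N2 come at the saddle point, and where does this step stand among its like?

How far a bond has come means the share that it has made of its change in Wiberg bond order between the path's two ends; energies are electronic, at B3LYP-D3(BJ)/def2-SVP, in the gas phase, counted from the minimum at the reactant end of the path. This step's barrier is 39.6 kcal/mol and its reaction energy +18.9 kcal/mol. At the saddle point C1-N7 measures 1.78 Å (bond order 0.53) and N9-N2 measures 2.19 Å (bond order 0.31). 68%: so far, on the mean, the two breaking bonds have come at the saddle point; over 215 steps of the class, computed alike, the median is 68%, and the middle eight tenths run from 67% to 70%: this step lies at that median. These steps split at their median reaction energy, +18.9 kcal/mol: the less uphill half has its saddle points at a median of 68%, the other half at 68%: within a point of each other: in this class the two halves do not part; this step is of the less uphill half. Taken class by class, 116 classes computed alike: the classes' saddle points lie at a median of 27% in the third with the most downhill median reaction energies (-107.7 kcal/mol to -31.9 kcal/mol), 40% in the middle third, 51% in the third at the uphill end (-6.0 kcal/mol to +37.8 kcal/mol); this step's class, at +18.9 kcal/mol, belongs to the last third; for related steps textbooks know this direction, the more downhill the earlier the saddle point, as the Hammond postulate. In this step's class the bonds have come within 2 points of the class's median in eight of ten or more of the steps: so much to allow for on a next step of the class.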